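The question is which bonds change in `COC(=O)O[c:1]1nc[cH:4][n:3][n:5]1.Clc1cccc([C:8]#[CH:7])c1>>COC(=O)O[c:1]1nc[cH:4][cH:7][c:8]1-c1cccc(Cl)c1.[N:3]#[N:5]`, and where this step stands in its class.

In `COC(=O)O[c:1]1nc[cH:4][n:3][n:5]1`, C1 bears the methyl carbonate group through a single oxygen atom and stands between N5 and the unlabelled ring nitrogen, while C4 bears one hydrogen and is bonded to N3 and to the unlabelled ring carbon. In `[CH:7]#[C:8]c1cccc(Cl)c1`, C8 bears the chlorophenyl group, its chlorine meta to the alkyne, and C7 bears one hydrogen.

The step drawn here, read from left to right, is a Diels-Alder reaction of a triazine or pyridazine with an alkyne in which dinitrogen leaves in the same kinetic step. From the saddle point the path followed at this level leads down to the aromatic ring and dinitrogen and passes the bicyclic adduct's geometry without stopping at a minimum.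

On the left stand two molecules. The first is a triazine carbonate, a six-membered ring of three nitrogen and three carbon atoms. The second is a terminal alkyne with a triple bond between C8 and C7. On the right stand `COC(=O)O[c:1]1nc[cH:4][cH:7][c:8]1-c1cccc(Cl)c1`, a pyridine carbonate, and `[N:3]#[N:5]`, dinitrogen. Two bonds are new on the product side: C1-C8 forms and C4-C7 forms. Two bonds of the triazine ring are gone: C1-N5 breaks and N3-C4 breaks. N3 and N5, ring neighbours in the triazine, are the two atoms of dinitrogen, joined there by a triple bond. C8-C7, a triple bond in the alkyne, stands in the pyridine as a bond of the new ring. In that ring, C1 bears the carbonate group and has C8 as a neighbour, C8 bears the chlorophenyl group, and C7 and C4 each bear one hydrogen.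

Reaction energies are differences between the separate, relaxed molecules of the two sides; all energies are electronic energies in the gas phase; the geometries come from B3LYP-D3(BJ)/def2-SVP and stay the same at both levels. From B3LYP/def2-SVP to B3LYP-D3(BJ)/def2-SVP this step's reaction energy goes from -92.6 kcal/mol to -100.3 kcal/mol; the shift is -7.7 kcal/mol. Within the class, over 296 counted steps, the median shift is -4.1 kcal/mol, with eight of ten between -5.8 kcal/mol and -3.1 kcal/mol; this step, not one of those counted, lies under that span. As to a further step of the class, take 4.1 kcal/mol off the value at B3LYP/def2-SVP, and the result estimates that step's reaction energy at B3LYP-D3(BJ)/def2-SVP; 1.7 kcal/mol is the margin, as far as that span reaches from the median; it is the shift's spread that the margin measures: how near either level comes to the true value is another matter. For this step the rule yields -92.6 kcal/mol less 4.1 kcal/mol, that is -96.7 kcal/mol, where B3LYP-D3(BJ)/def2-SVP gives -100.3 kcal/mol; the two values lie 3.6 kcal/mol apart, outside the margin; taken over unchanged, the value at B3LYP/def2-SVP would lie 7.7 kcal/mol from the one at B3LYP-D3(BJ)/def2-SVP.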